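`N#CC[C@@H:6]1[CH:3]=[CH:2][CH2:1][S@:7](=O)[O:9]1>>N#CC/[CH:6]=[CH:3]/[CH:2]=[CH2:1].O=[S:7]=[O:9]`

`O=[N+]([O-])c1cccc([C@H:6]2[CH:3]=[CH:2][CH2:1][S@@:7](=O)[O:9]2)c1>>O=[N+]([O-])c1cccc(/[CH:6]=[CH:3]/[CH:2]=[CH2:1])c1.O=[S:7]=[O:9]`

The two reactions shown share their class: either one, taken from left to right as drawn, is a retro-hetero-Diels-Alder loss of sulfur dioxide from a sultine to a diene.

Notes to self: the two drawings differ in one place only, the group on C6, which is a cyanomethyl group in the cyanomethyl member and a 3-nitrophenyl group in the 3-nitrophenyl member. The left-hand side of each reaction is a single molecule, a six-membered ring that runs C1, C2, C3, C6, O9, S7 and closes back on C1. It has a double bond between C2 and C3, and S7 bears a second oxygen outside the ring. The right-hand side of each reaction is two molecules: an open-chain diene with its carbons in the sequence C1, C2, C3, C6, and sulfur dioxide, which holds S7, O9 and that second oxygen.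

For both members, C1-S7 and C6-O9 are gone on the right. C1-C2 rises to a double bond, and so does C3-C6. C2-C3 drops to a single bond. O9-S7 rises to a double bond.

The varied group is bonded directly to C6 on both sides, so it sits on an atom whose bonds change: C6 is a ring carbon joined to O9 on the left and an end of the diene on the right. In the cyanomethyl member a methylene carbon makes that attachment, with the cyano group on it. In the 3-nitrophenyl member a benzene ring carbon makes it, and the nitro group stands two ring bonds away from that carbon.

Neither the kind of energy nor the level changes: each number is an electronic reaction energy at B3LYP-D3(BJ)/def2-SVP; a difference of 1.0 kcal/mol or less is too close to call; above that, the lower reaction energy is the more negative or less positive one; both reaction energies are defined alike: the difference between the separate, relaxed molecules of the two sides, with the left-hand side subtracted; the structures of reactants and products were optimised once, in the gas phase, and both media use them. In the gas phase the cyanomethyl member shows a reaction energy of 15.9 kcal/mol, the 3-nitrophenyl member one of 10.4 kcal/mol; the difference comes to 5.5 kcal/mol, and the lower value belongs to the 3-nitrophenyl member. Taken in a conductor-like polarizable continuum model of acetonitrile, the reaction energy is 15.3 kcal/mol in the cyanomethyl member's case and 10.3 kcal/mol in the 3-nitrophenyl member's: the 3-nitrophenyl member is lower in reaction energy by 5.0 kcal/mol. On paper, the 3-nitrophenyl member's reaction forwards and the cyanomethyl member's backwards add up to an exchange, whose energy is the 3-nitrophenyl member's reaction energy less the cyanomethyl member's. As the medium changes, the cyanomethyl member's reaction energy shifts by -0.6 kcal/mol, the 3-nitrophenyl member's by -0.1 kcal/mol: the difference goes from -5.5 kcal/mol to -5.0 kcal/mol, a change of 0.5 kcal/mol. For this class the count runs over 240 pairs, which draw on 221 reactions: one reaction energy shifts by 0.6 kcal/mol and a pair's difference by 0.3 kcal/mol (median sizes); in eight pairs out of ten the difference changes by 0.7 kcal/mol at most; of 132 pairs with a lower member in the gas phase, that member is still the lower in the conductor-like model of acetonitrile in 120, the other one in none, and the call is too close in 12; this pair was itself counted. If the pair is a new one of this class, the difference in the gas phase is kept as the estimate in the conductor-like model of acetonitrile, with 0.7 kcal/mol either way covering eight cases out of ten; the ranking is kept in 120 of 132 ranked pairs; one reaction energy alone shifts by 0.6 kcal/mol in the median, at least double the 0.3 kcal/mol of a difference; what is measured is the change of medium, not the error of the continuum model. In this pair the difference changes by 0.5 kcal/mol, within the rule's 0.7 kcal/mol; the 3-nitrophenyl member stays the lower member, in the gas phase and in the conductor-like model of acetonitrile.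

How often such an estimate holds was counted on some computed cases of the class; for further cases it may hold less often.

A basis as small as def2-SVP describes oxidised sulfur poorly. On the same geometries the more reliable ωB97M-V/def2-TZVP gives gas-phase reaction energies of +9.5 kcal/mol for the cyanomethyl member and +5.5 kcal/mol for the 3-nitrophenyl member.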